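Start with what the drawing can vouch for: which groups sit on or next to the reacting atoms. The molecule is `C[Se@@:1](=[O:4])[C:5](C)(C)[CH2:2]C(F)F`. Se1 carries a methyl group, the oxygen O4 and the carbon C5. C5 carries two methyl groups and the methylene carbon C2. Besides C5 and the difluoromethyl group, C2 carries two hydrogens, one of them H2. Does the drawing name a single hydrogen for O4 to take? It offers two kinds, and the same molecule labelled for the second kind is `C[Se@:1](=[O:4])[C:5](C)(CC(F)F)[CH3:7]`. This drawing is the mirror image of the first, but either enantiomer can give up either kind of hydrogen, and so take either path. Here C7 is one of the two methyl carbons on C5, and it carries only hydrogens besides C5, one of them H7.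

What must change on each path? The methylene hydrogen path is drawn as `C[Se@@:1](=[O:4])[C:5](C)(C)[CH2:2]C(F)F>>C[Se:1][OH:4].C[C:5](C)=[CH:2]C(F)F`. On it H2-O4 forms, H2-C2 breaks, C5-Se1 breaks, Se1-O4 drops from a double to a single bond, and C2-C5 gains double-bond character. The methyl hydrogen path is drawn as `C[Se@:1](=[O:4])[C:5](C)(CC(F)F)[CH3:7]>>C[Se:1][OH:4].C[C:5](CC(F)F)=[CH2:7]`. On it H7-O4 forms, H7-C7 breaks, C5-Se1 breaks, Se1-O4 drops from a double to a single bond, and C7-C5 gains double-bond character. The two paths share `C[Se]O` as one product and part ways at the alkene, `C[C:5](C)=[CH:2]C(F)F` against `[CH2:7]=[C:5](C)CC(F)F`. In the first alkene C2 keeps one hydrogen and the difluoromethyl group, and in the second C7 is a methylene end.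

What could be said from these drawings alone? The forecaster reasoned that the difluoromethyl group would pull electrons from C2 and polarise the bond to H2. It expected that hydrogen to pass more readily to the basic oxygen. The forecaster thought that the trisubstituted alkene developing on the methylene hydrogen path should lower the transition state as well. It expected a small penalty from eclipsing between the difluoromethyl group and the two methyl groups on C5. The methyl hydrogen was expected to be an ordinary, unactivated one. The forecaster expected that the methylene hydrogen path would have the lower barrier, by a small margin.

Unless something else is named, barriers are counted from the reactant at its lowest located minimum and given in electronic energy, in the gas phase, at ωB97M-V/def2-TZVP//B3LYP-D3(BJ)/def2-SVP. On the order of the two barriers, the blind forecast that the methylene hydrogen path would have the lower barrier holds: the barrier in electronic energy above the reactant at its lowest located minimum at ωB97M-V/def2-TZVP//B3LYP-D3(BJ)/def2-SVP in the gas phase on the methyl hydrogen path, 24.9 kcal/mol, is higher than that on the methylene hydrogen path, 21.7 kcal/mol. The blind forecast of 2.0 kcal/mol for the gap by which the methylene hydrogen path would lie below the other, both barriers taken in electronic energy above the reactant at its lowest located minimum at ωB97M-V/def2-TZVP//B3LYP-D3(BJ)/def2-SVP in the gas phase, came out 1.2 kcal/mol too small, which counts as a hit.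

How do the two paths stand, then, once the computed heights are side by side? The methylene hydrogen path is favoured over the methyl hydrogen path, of the paths computed, and the barrier in electronic energy above the reactant at its lowest located minimum at ωB97M-V/def2-TZVP//B3LYP-D3(BJ)/def2-SVP in the gas phase of the methyl hydrogen path lies 3.2 kcal/mol above that of the methylene hydrogen path.

Two heights say nothing yet about the shape of either saddle point, and a sceptic wants to see that too. Bond orders are Wiberg bond orders in the IAO basis and charges are IAO charges, at B3LYP-D3(BJ)/def2-SVP. Where along the path does each transition state stand? The transition state is central in both paths. What of the hydrogen in transit, between the carbon it leaves and the oxygen it joins? At the transition state of the methylene hydrogen path, H2-C2 and H2-O4 are about equally far along, and H7-C7 and H7-O4 are about equally far along at the transition state of the methyl hydrogen path. Does the carbon-selenium bond keep pace with the carbon-hydrogen bond on the methyl hydrogen path? At the transition state of the methyl hydrogen path, C5-Se1 and H7-C7 are about equally far along.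

Can the two saddle points be told apart by their overall progress and by the atoms of the selenium end? Set side by side, the two paths are about the same in the mean share of their change in bond order that the three forming and breaking bonds have made, the charge on C5, the charge on Se1, the charge on O4 and the synchronicity, all at the transition state. That leaves the atoms that differ between the paths, the migrating hydrogen and the carbon giving it up. The calculation has H2 with a charge of 0.23 e at the transition state of the methylene hydrogen path and C2 with a charge of -0.34 e. The other path shows H7 with a charge of 0.23 e at the transition state of the methyl hydrogen path and C7 with a charge of -0.44 e.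

And the far side of each path, where the molecules have separated? The reaction energy in electronic energy between the separate, relaxed molecules of the two sides at ωB97M-V/def2-TZVP//B3LYP-D3(BJ)/def2-SVP in the gas phase on the methyl hydrogen path, 1.3 kcal/mol, is lower than that on the methylene hydrogen path, 2.6 kcal/mol.

One question remains: what do the same two barriers come to at the level of the geometries? The barrier in electronic energy above the reactant at its lowest located minimum at B3LYP-D3(BJ)/def2-SVP in the gas phase on the methyl hydrogen path, 17.2 kcal/mol, is higher than that on the methylene hydrogen path, 13.6 kcal/mol.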